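`CC(C)(C)[C:9]1=[CH:6][O:2][C:7]1(C)C>>CC(C)(C)[C:9]([CH:6]=[O:2])=[C:7](C)C`

`CCC(=O)[C:9]1=[CH:6][O:2][C:7]1(C)C>>CCC(=O)[C:9]([CH:6]=[O:2])=[C:7](C)C`

The two reactions shown share their class: either one, taken from left to right as drawn, is a four-electron ring opening of a 2H-oxete.

The tert-butyl member and the propanoyl member share one core on the left-hand side: a four-membered ring of one oxygen and three carbons, with one double bond in the ring. In both, the ring runs from C9 to C6 to O2 to C7 and back to C9. C6 carries one hydrogen, C7 carries two methyl groups, and C9 carries the group that differs. On the right-hand side of each reaction the ring is gone, and an open-chain aldehyde with a tetrasubstituted carbon-carbon double bond stands in its place. The bond changes are the same for both members. O2-C7 breaks. O2-C6 rises to a double bond, the carbonyl of the aldehyde. C9-C7 rises to a double bond. C6-C9 drops to a single bond. The changed group is the substituent on C9: a tert-butyl group in one member, a propanoyl group in the other. On both sides of both reactions it stands directly on C9, an atom whose bonds change, and next to C6 and C7. In the propanoyl member, the carbon of the group's ketone carbonyl is the atom bonded to C9.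

The structures of reactants and products were optimised once, at B3LYP-D3(BJ)/def2-SVP, and their harmonic frequencies come from that level too; which member has the lower, that is the more negative, reaction energy is said only for differences above 1.0 kcal/mol; one definition serves both members: right-hand side less left-hand side, taken between the reactant and the product, each at its lowest located minimum; the reaction energies compared come from the single level B3LYP-D3(BJ)/def2-SVP, for the gas phase; free energy is meant at 298.15 K, with each molecule as an ideal gas at 1 atm.

In electronic energy, -13.3 kcal/mol is computed as the reaction energy of the tert-butyl member, -16.0 kcal/mol as that of the propanoyl member; the two differ by 2.7 kcal/mol, with the propanoyl member the lower.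

In free energy the tert-butyl member shows a reaction energy of -14.2 kcal/mol, the propanoyl member one of -17.7 kcal/mol: the propanoyl member is lower in reaction energy by 3.5 kcal/mol.

The difference, the propanoyl member's reaction energy less the tert-butyl member's, is what a formal exchange would cost or give: the propanoyl member's reaction forwards together with the tert-butyl member's backwards.

Between electronic energy and free energy the shifts in reaction energy are -0.9 kcal/mol for the tert-butyl member, -1.7 kcal/mol for the propanoyl member; the difference between the two changes by 0.8 kcal/mol, from -2.7 kcal/mol to -3.5 kcal/mol.

From 264 reactions of this class 368 pairs were formed and counted: a reaction energy shifts by 1.4 kcal/mol in the median, a difference by 0.4 kcal/mol (sizes only); eight in ten differences change by 0.7 kcal/mol at most; for the 303 pairs that can be ranked in electronic energy, the ranking in free energy is the same in 290, reversed in none and too close to call in 13; that count includes this pair.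

If a further pair from the class is to be judged, carry the difference in electronic energy over unchanged; eight times out of ten the difference in free energy lies within 0.7 kcal/mol of that; the ranking is kept in 290 of 303 ranked pairs; single reaction energies are shifted at least twice as much, 1.4 kcal/mol against 0.4 kcal/mol in the median; what is measured is the change of the kind of energy, not the error of the harmonic treatment.

This pair: a change of 0.8 kcal/mol in the difference, outside the 0.7 kcal/mol that covers eight pairs in ten; the propanoyl member stays the lower member, in electronic energy and in free energy.

How often such an estimate holds was counted on some computed cases of the class; for further cases it may hold less often.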